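How does this reduction run, and how high is its barrier: `[BH3-:8][NH3+:3].COC(C[C:5](C)=[O:4])OC>>[BH2:8][NH2:3].COC(C[C@H:5](C)[OH:4])OC`?

Start with the bonds that have to be made and broken. H8-C5 and H3-O4 have to form, B8-H8 and H3-N3 have to break, and C5-O4 drops to a single bond.

Now look at where those atoms sit. On the left stands ammonia borane. B8 carries three hydrogens, among them H8, and N3 carries three hydrogens, among them H3. B8 bears a formal negative charge, N3 bears a formal positive charge, and a single bond joins the two atoms.

The other partner is a ketone. C5 is its carbonyl carbon, O4 is its carbonyl oxygen, and C5 also carries a methyl group and a methylene group. That methylene group leads to a carbon with two methoxy groups, and no bond on that side of the molecule changes as drawn.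

So each atom of the pair B8 and N3 gives up one hydrogen: H8 goes from boron to carbon, and H3 goes from nitrogen to oxygen. On the right, C5 carries the former H8, O4 carries the former H3, and the ketone has become a secondary alcohol. C5 is a stereocentre in that product, with four different groups: the former H8, the hydroxyl group, the methyl group and the methylene group. The boron partner ends as `[BH2:8][NH2:3]`, with two hydrogens on B8 and two on N3 and no formal charges. The drawing shows B8-N3 as a single line on both sides.

The reaction is written as one step. What is needed now is the height of the saddle point joining the two sides.

Energies are electronic, at B3LYP-D3(BJ)/def2-SVP; the barrier is counted from the complex of the two partners; each number in a solvent rests on single points at the gas-phase geometries and is set against the gas phase; 0.5 kcal/mol or less counts as about the same. For the passage of H8 and H3 across to the ketone, the calculation finds a barrier of 14.8 kcal/mol in the gas phase. Acetonitrile raises the barrier by 4.4 kcal/mol in the conductor-like model and raises it by 5.9 kcal/mol in SMD. Toluene raises the barrier by 2.4 kcal/mol in the conductor-like model and raises it by 2.7 kcal/mol in SMD. In the conductor-like model the barrier comes out 2.0 kcal/mol higher in acetonitrile than in toluene. The charges are IAO charges. The named atoms are B8 and N3 of ammonia borane, H8 on B8, H3 on N3, and C5 and O4 of the carbonyl group; at them H8-C5 and H3-O4 form, B8-H8 and H3-N3 break, and C5-O4 drops to a single bond. The named atoms bear 0.12 e less charge, whatever its sign, at the transition state than at the reactant end of the path. Of every 100 steps computed alike whose named atoms bear over 0.10 e less charge, signs aside, at the transition state, acetonitrile in the conductor-like model lowers the barrier in 30, leaves it about the same in 35 and raises it in 35: this step is one of the 35 with the higher barrier; in SMD acetonitrile raises this step's barrier.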